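`CC(C)[C@@:7]1(C(F)(F)F)[CH2:2][C:4](=O)[O:9]1`

The bonds to be made and broken here run between C2, C4, C7 and O9, as labelled in `CC(C)[C@@:7]1(C(F)(F)F)[CH2:2][C:4](=O)[O:9]1>>CC(C)[C:7](C(F)(F)F)=[O:9].O=[C:4]=[CH2:2]`. As drawn, from left to right, this step is a [2+2] cycloreversion of a beta-lactone to a ketene and a carbonyl compound. C2-C7 and O9-C4 are the two bonds that have to break, and no new bond forms between atoms that start apart. C2-C4 rises to a double bond, and C7-O9 rises to a double bond as well. The reactant, `CC(C)[C@@:7]1(C(F)(F)F)[CH2:2][C:4](=O)[O:9]1`, is a beta-lactone with a four-membered ring made of C7, C2, C4 and O9. C2 is a methylene carbon, with two hydrogens. C4 is the lactone carbonyl carbon, and it carries its carbonyl oxygen outside the ring. C7 is the stereocentre of the reactant, and beyond its two ring bonds it bears an isopropyl group and a trifluoromethyl group. One product, `CC(C)[C:7](=[O:9])C(F)(F)F`, is a ketone with O9 as its carbonyl oxygen. The other, `[CH2:2]=[C:4]=O`, is ketene, built from C2, C4 and the carbonyl oxygen on C4. The geometries are those optimised in the gas phase, and a solvent model enters by single-point energies on them; every barrier is taken from the reactant at its lowest located minimum; barriers are told in electronic energy, at B3LYP-D3(BJ)/def2-SVP. For this step a barrier of 56.1 kcal/mol in a conductor-like polarizable continuum model of acetonitrile stands beside one of 56.5 kcal/mol in the SMD (solvation model based on density) continuum model of acetonitrile, a shift of +0.4 kcal/mol with the change of model. With 167 steps of this class counted, this change of model moves the barrier by +0.5 kcal/mol in the median; +0.3 kcal/mol to +0.8 kcal/mol covers eight of ten steps; this step belongs to those counted and lies within that span. With a further step of the class in view, the barrier in the SMD model of acetonitrile is estimated as the one in the conductor-like model of acetonitrile plus 0.5 kcal/mol, in most cases within 0.3 kcal/mol (so far does the span reach from its median); the margin takes up the spread of the shift: how near a continuum model comes to a real solvent is another matter; the margin of this class is larger than half of its median shift (0.3 kcal/mol against 0.5 kcal/mol): in eight of ten counted steps the barrier shifts the same way, by +0.3 kcal/mol at one end and +0.8 kcal/mol at the other. With this step's own numbers the rule reads 56.1 kcal/mol plus 0.5 kcal/mol, or 56.6 kcal/mol; in the SMD model of acetonitrile the calculation finds 56.5 kcal/mol; the gap, 0.1 kcal/mol, lies inside the margin; the barrier in the conductor-like model of acetonitrile, left as it is, lies 0.4 kcal/mol from the value computed in the SMD model of acetonitrile.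

How often such an estimate holds was counted on some computed cases of the class; for further cases it may hold less often.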